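The bonds to be made and broken can be read by their atom labels from the drawn reaction: `C[N+:6](C)([CH2-:9])[CH2:5][CH:4](C)C>>C[N:6](C)[CH3:9].C[C:4](C)=[CH2:5]`. The step drawn here, read from left to right, is an alpha',beta elimination of a free ammonium ylide over five centres, the ylide carbon taking the beta hydrogen, giving an alkene and a tertiary amine.

H4-C9 is the one new bond on the product side, and H4-C4 and C5-N6 are gone. C4-C5 rises to a double bond. On the left stands a single molecule, the ylide `[CH2-:9][N+:6](C)(C)[CH2:5][CH:4](C)C`. Its N6 carries the formal positive charge and four carbons: two methyl groups, C9 and C5. C9 is a methylene carbon with the formal negative charge. C5 is a methylene carbon that links N6 to C4, and C4 carries two methyl groups and H4. On the right stand two neutral molecules. One is the tertiary amine `C[N:6](C)[CH3:9]`, trimethylamine, where N6 bears three methyl groups, C9 being one of them now that H4 has passed to it from C4. The other is the alkene `[CH2:5]=[C:4](C)C`, isobutene, whose methylene end is C5.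

Both levels are run on one set of geometries, from B3LYP-D3(BJ)/def2-SVP; all energies are electronic energies in the gas phase; by reaction energy is meant the difference between the separate, relaxed molecules of the two sides. For this step the calculation gives a reaction energy of -53.8 kcal/mol at B3LYP/def2-SVP and of -45.8 kcal/mol at B3LYP-D3(BJ)/def2-SVP, a shift of +8.0 kcal/mol. Over 34 counted steps of this class, the shift has its median at +7.7 kcal/mol; +6.8 kcal/mol to +7.9 kcal/mol holds eight of ten; among those counted, this step lies over that span. For a further step in this class, add 7.7 kcal/mol to the value at B3LYP/def2-SVP, and the result estimates that step's reaction energy at B3LYP-D3(BJ)/def2-SVP, give or take 0.9 kcal/mol, as far as that span reaches from the median; the margin tells how well the one level can stand in for the other in this class, not how accurate either is. On this step: -53.8 kcal/mol plus 7.7 kcal/mol gives -46.1 kcal/mol; at B3LYP-D3(BJ)/def2-SVP the calculation gives -45.8 kcal/mol, a gap of 0.3 kcal/mol, inside the margin; a step beyond the span's end nearer the median can still lie inside the margin, which is the span's longer side.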